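The reactant `CC(=O)c1ccc([C@H]2CC=N2)cc1` contains a four-membered ring of three carbons and one nitrogen. In the labelled drawing `CC(=O)c1ccc([C@H:1]2[CH2:2][CH:3]=[N:8]2)cc1`, C1 bears one hydrogen and the para-acetylphenyl group, and it is joined to C2 and N8 by single bonds. C2 is a methylene carbon that links C1 to C3. C3 bears one hydrogen and is doubly bonded to N8. Both ends of the bond that opens the ring are therefore carbons: C1 with the aryl group, C2 with two hydrogens. The acetyl carbonyl belongs to none of the changing bonds.

Opening the ring takes four changes. C2-C1 breaks, C2-C3 rises to a double bond, N8-C1 rises to a double bond, and C3-N8 drops to a single bond. The open chain runs from the methylene carbon C2 through C3 and N8 to C1, with the aryl group at its end. Every one of these changes belongs to both paths, `CC(=O)c1ccc([C@H:1]2[CH2:2][CH:3]=[N:8]2)cc1>>CC(=O)c1ccc(/[CH:1]=[N:8]\[CH:3]=[CH2:2])cc1` and `CC(=O)c1ccc([C@H:1]2[CH2:2][CH:3]=[N:8]2)cc1>>CC(=O)c1ccc(/[CH:1]=[N:8]/[CH:3]=[CH2:2])cc1`. The fork therefore lies in the name of the product and in the arrangement about N8-C1: the Z-imine `C=C/N=C\c1ccc(C(C)=O)cc1` on one path, the E-imine `C=C/N=C/c1ccc(C(C)=O)cc1` on the other. Two questions stay open. How high is the barrier on each path, and what separates the two transition states?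

By bond order is meant the Wiberg bond order in the IAO basis, at B3LYP-D3(BJ)/def2-SVP. In those terms, how far has the breaking bond C2-C1 come at each saddle point? C2-C1 has made 47% of its change in bond order at the Z-imine transition state. For the rival route, C2-C1 has made 44% of its change in bond order at the E-imine transition state.

Energies now enter the account: what follows is electronic energy at ωB97M-V/def2-TZVP on geometries from B3LYP-D3(BJ)/def2-SVP in the gas phase wherever nothing else is named, with each barrier counted from the reactant at its lowest located minimum. For the two transition states, going from the E-imine path to the Z-imine path raises the barrier in electronic energy above the reactant at its lowest located minimum at ωB97M-V/def2-TZVP//B3LYP-D3(BJ)/def2-SVP in the gas phase by 8.7 kcal/mol, from 30.3 kcal/mol to 39.0 kcal/mol. As to the fork itself, the E-imine path is favoured over the Z-imine path, of the paths computed.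

What distinguishes the two saddle points? The breaking bond is the place to begin, and here the share of its change in bond order that C2-C1 has made at the E-imine transition state, 44%, and that at the Z-imine transition state, 47%, are about the same. And the position of each transition state along its path? The transition state is central in both paths. What of the two open chains, taken as relaxed molecules at the end of each path? The reaction energy in electronic energy between the separate, relaxed molecules of the two sides at ωB97M-V/def2-TZVP//B3LYP-D3(BJ)/def2-SVP in the gas phase on the E-imine path, -8.6 kcal/mol, is lower than that on the Z-imine path, -2.4 kcal/mol. The method used for the geometries supplies its own pair of barriers for the reader to set beside the gap above: the barrier in electronic energy above the reactant at its lowest located minimum at B3LYP-D3(BJ)/def2-SVP in the gas phase on the E-imine path, 26.2 kcal/mol, is lower than that on the Z-imine path, 34.1 kcal/mol.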